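The groups on the reacting atoms can be read straight off the drawing: `COC(=O)[C:9](/[CH:5]=[N:2]/COC(C)=O)=[N+:8]=[N-:3]>>COC(=O)[c:9]1[cH:5][n:2](COC(C)=O)[n:3][n:8]1`. As drawn, from left to right, this step is a ring closure of an alpha-diazoimine to a 1,2,3-triazole. On the left, C9 is the diazo carbon and carries a methyl ester. The diazo group runs from C9 through N8, which has the formal plus charge, to N3, which has the formal minus charge. C9 is also bonded to C5, a carbon with one hydrogen, and C5 is double-bonded to the imine nitrogen N2. N2 carries an acetoxymethyl group: a methylene joined through oxygen to an acetyl group. The reactant is an open chain, and N2 and N3 are the two ends of the stretch N3, N8, C9, C5, N2. N2-N3 forms and closes the ring. The product is a neutral five-membered ring of two carbons and three nitrogens. N2 now has three bonds, to N3, to C5 and to the methylene, and the formal charges on N8 and N3 are gone. Drawn with alternating bonds, C5-C9 rises to a double bond, and N2-C5 and N8-C9 each drop to a single bond. Electronic energies in the gas phase, barriers from the reactant at its lowest located minimum; both levels on geometries from B3LYP-D3(BJ)/def2-SVP. This step's barrier is 9.3 kcal/mol at B3LYP-D3(BJ)/def2-SVP and 10.2 kcal/mol at B3LYP-D3(BJ)/def2-TZVP: it moves by +0.9 kcal/mol. In its class the 92 steps computed alike have a median move of +1.1 kcal/mol; between +0.6 kcal/mol and +1.3 kcal/mol fall eight of ten moves: this step lies inside that span. For a next step computed alike expect the barrier at B3LYP-D3(BJ)/def2-TZVP within 0.5 kcal/mol of its barrier at B3LYP-D3(BJ)/def2-SVP plus the class's median: eight of ten or more of the steps counted came within the allowance. Left as it stands, this step's 9.3 kcal/mol at B3LYP-D3(BJ)/def2-SVP lies 0.9 kcal/mol from its barrier at B3LYP-D3(BJ)/def2-TZVP; the median puts the sum at 10.4 kcal/mol, a distance of 0.2 kcal/mol: within the allowance. This step belongs to the 92 steps counted.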